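What happens, bond by bond, in the step `CO[C:2]1=[CH:7][O:1][C:4]1(C)C>>CO[C:2]([CH:7]=[O:1])=[C:4](C)C`, and how high is its barrier? A methoxy group sits on C2 and two methyl groups sit on C4, while C7 carries one hydrogen. The reactant ring has four atoms, C2, C7, O1 and C4, with a double bond between C2 and C7 and the ring oxygen O1 joined to both C7 and C4. The product has no ring: C7 and O1 form an aldehyde group on C2, and C2 is doubly bonded to C4, which keeps both methyl groups.

As drawn, from left to right, this step is a four-electron ring opening of a 2H-oxete.

One bond breaks as drawn, O1-C4, and none forms. In the same step O1-C7 rises to a double bond, C2-C4 rises to a double bond, and C7-C2 drops to a single bond. The drawing leaves three questions open: how far has O1-C4 stretched at the transition state, how far have the other three bonds changed by then, and which way does charge move between O1 and C4?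

Start with the breaking bond. The calculation has O1-C4 measuring 1.49 Å at the reactant end of the path and O1-C4 measuring 2.06 Å at the transition state. The optimised saddle point has a single imaginary frequency of 559i cm-1. For what follows, bond orders are Wiberg bond orders in the IAO basis and charges are IAO charges, at B3LYP-D3(BJ)/def2-SVP. The same structure shows O1-C4 with a bond order of 0.46 at the transition state, and O1-C4 stands at 52% of its change in bond order. The other three bonds show O1-C7 with a bond order of 1.33, C2-C4 with a bond order of 1.15 and C7-C2 with a bond order of 1.49.

Where between reactant and product does this point lie? This is a central transition state, and the path runs in one stage.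

Now the charge across the breaking bond. The calculation places -0.40 e on O1 at the reactant end of the path and -0.47 e on O1 at the transition state. Alongside these stand 0.25 e on C4 at the reactant end of the path and 0.23 e on C4 at the transition state.

How high is the climb to this point? Energies are given in electronic energy at ωB97M-V/def2-TZVP//B3LYP-D3(BJ)/def2-SVP in the gas phase, unless something else is named, and a barrier is counted from the minimum at the reactant end of the path. For this step the computed profile has a barrier in electronic energy above the minimum at the reactant end of the path at ωB97M-V/def2-TZVP//B3LYP-D3(BJ)/def2-SVP in the gas phase that comes to 31.7 kcal/mol. Where does the step end? For the product `COC(C=O)=C(C)C` the calculation arrives at a reaction energy in electronic energy between the minima at the two ends of the path at ωB97M-V/def2-TZVP//B3LYP-D3(BJ)/def2-SVP in the gas phase that comes to -21.2 kcal/mol.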